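The bonds to be made and broken are read from the labelled reaction `[NH:9]=[CH2:6].[H]/N=[C:5](/C)[OH:4]>>[H]/N=[C:5](/C)[NH:9][CH2:6][OH:4]`. What changes in this step is this: a carbon-nitrogen bond forms, a carbon-oxygen bond forms, a carbon-oxygen bond breaks and a carbon-nitrogen double bond becomes a single bond; the class of this step holds steps that start from two molecules, taken from a public data set and computed anew, that share one pattern of such changes with it. The sorting looks at the changing bonds and at which of them share an atom, at nothing beyond in the molecules; the members hold up to 10 non-hydrogen atoms. N9-C5 and C6-O4 form, C5-O4 breaks, and C6-N9 drops to a single bond. The first molecule is methanimine, in which C6 is a methylene carbon with two hydrogens and N9, doubly bonded to it, bears one hydrogen. The other molecule is acetimidic acid: C5 carries a methyl group, the hydroxyl oxygen O4, which bears one hydrogen, and a double bond to an unlabelled nitrogen with its own hydrogen. Neither molecule holds a ring, and neither holds a formal charge. At the saddle point the reacting atoms C5, O4, C6 and N9 form a ring of four atoms, with C5 and C6 linked through O4 on one side and through N9 on the other. The product is one open chain: C5 now bears N9 in place of O4, N9 links C5 to C6, and C6 bears the hydroxyl group that O4 brought from C5. Geometries from B3LYP-D3(BJ)/def2-SVP; on them electronic energies in the gas phase, barriers from the separated molecules. 51.2 kcal/mol at B3LYP-D3(BJ)/def2-SVP, 55.5 kcal/mol at ωB97M-V/def2-TZVP: this step's barrier moves by +4.3 kcal/mol between the two. Over 70 steps of the class, computed alike, that change has a median of +4.3 kcal/mol; its middle eight tenths run from +2.3 kcal/mol to +7.9 kcal/mol: this step lies inside that span. For a next step computed alike expect the barrier at ωB97M-V/def2-TZVP within 3.6 kcal/mol of its barrier at B3LYP-D3(BJ)/def2-SVP plus the class's median: the sum lay that near in eight of ten or more of the steps counted. This step itself: 51.2 kcal/mol at B3LYP-D3(BJ)/def2-SVP against 55.5 kcal/mol at ωB97M-V/def2-TZVP, 4.3 kcal/mol apart; with the median added 55.5 kcal/mol, 0.0 kcal/mol apart: within the allowance. The 70 steps counted include this step.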